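Here is the reaction in front of you today: `CC(=O)[N-:5]/[N+:2](C)=[N:6]/C.C/[CH:3]=[CH:4]/OC(F)(F)F>>CC(=O)[N:5]1[N:2](C)[N:6](C)[C@@H:4](OC(F)(F)F)[C@@H:3]1C`.

As drawn, from left to right, this step is a 1,3-dipolar cycloaddition of an azimine to an alkene.

What sits on the reacting atoms? Start with the azimine `C/[N:6]=[N+:2](\C)[N-:5]C(C)=O`, a chain of three nitrogens. At one end, N5 carries an acetyl group and a formal negative charge. In the middle, N2 carries a methyl group and a formal positive charge. At the other end, N6 carries a methyl group and is drawn with a double bond to N2.

Now turn to the alkene `C/[CH:3]=[CH:4]/OC(F)(F)F`. C3 bears a methyl group and one hydrogen, while C4 bears one hydrogen and the oxygen of a trifluoromethoxy group. The double bond is drawn trans, with that methyl group and that oxygen on opposite sides.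

Which atoms meet? You can read two new bonds off the drawing: N6-C4 forms, joining the nitrogen with the methyl group to the carbon with the oxygen, and N5-C3 forms, joining the nitrogen with the acetyl group to the carbon with the methyl group. What becomes of the two double bonds? N6-N2 drops to a single bond, and C4-C3 drops to a single bond.

And the charges? The product `CC(=O)[N:5]1[C@@H:3](C)[C@H:4](OC(F)(F)F)[N:6](C)[N:2]1C` is drawn with no formal charge on any atom. Its ring has five members, three nitrogens and two carbons, and C3 and C4 are drawn as stereocentres.

One level serves throughout, B3LYP-D3(BJ)/def2-SVP, and the energies are electronic; no structure was relaxed in a solvent model: each such model acts on the gas-phase geometries as they are; as its zero a barrier has the separated molecules. This step's barrier stands at 8.7 kcal/mol in the gas phase and at 10.4 kcal/mol in a conductor-like polarizable continuum model of toluene, and the shift is +1.7 kcal/mol. Looking at all 203 counted steps of this class, the barrier shifts by a median of +2.3 kcal/mol, in eight of ten steps by +1.0 kcal/mol to +3.5 kcal/mol; this step is one of the counted; it lies within that span. Turning to a further step of this class, add 2.3 kcal/mol to its barrier in the gas phase to estimate the one in the conductor-like model of toluene, plus or minus 1.3 kcal/mol, the span's greatest distance from the median; the margin takes up the spread of the shift: how near a continuum model comes to a real solvent is another matter; with 1.3 kcal/mol of margin on 2.3 kcal/mol, eight cases of ten share the sign of the shift, while its size runs from +1.0 kcal/mol to +3.5 kcal/mol. Taking this step as the case, 8.7 kcal/mol plus 2.3 kcal/mol is 11.0 kcal/mol, beside 10.4 kcal/mol computed in the conductor-like model of toluene; the gap, 0.6 kcal/mol, lies inside the margin; with nothing added the gap would be 1.7 kcal/mol. This step's numbers are for its endo transition state. Endo and exo go by the alkene's methyl group here, and not by its ether group. B3LYP-D3(BJ)/def2-SVP puts this step's gas-phase barrier too low: on the same geometries ωB97M-V/def2-TZVP gives 16.9 kcal/mol.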